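Notes to self on the ethane case. What the forecaster could see: the drawn structures, the list of bonds that change, and the question asked. What it could not see: any calculated energy, length or bond order. The whole reaction is `[CH-:4]=[N+:8]=[CH2:6].C[CH3:2]>>C[CH2:2][CH2:6][N:8]=[CH2:4]`. For naming, partner A is `[CH-:4]=[N+:8]=[CH2:6]`, which bears C4, C6 and N8, and partner B is `C[CH3:2]`, which bears C2 and H2.

Reading the drawing only: C2-H2 breaks. C4-H2 forms. C2-C6 forms. The product `C=NCCC` is a single neutral molecule, with the formal charges of the starting three-atom unit gone.

Now the reasoning behind the forecast, kept short. The forecaster pictured one cyclic arrangement of the reacting atoms in which the carbon-carbon contact and the hydrogen shift would happen in the same step. The forecaster judged that the difficulty should lie on the alkane side. It reasoned that the carbon-hydrogen bond of a plain alkane is strong and nonpolar, and that the neighbouring methyl group would give weak help. The forecaster thought the reactive three-atom unit would take something off the cost, but it expected a considerable price to remain for stretching that bond while the two carbons approach. For the geometry, the forecaster expected the breaking bond to be clearly stretched at the saddle point, and it expected the new bond to hydrogen to be still long. The hydrogen should then sit closer to its origin than to its destination. On position, the forecaster argued that a strong energy release would pull the structure toward the reactant side, while it thought the amount of bond reorganisation would push it back; the guess was a central transition state.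

On to the calculation, geometry to start with. As for the course of the path, the path has a single stage. The bond that has to go starts from a C2-H2 distance of 1.10 Å at the reactant end of the path. The optimised saddle point has a C2-H2 distance of 1.39 Å at the transition state. The forecast of 1.32 Å for C2-H2 is 0.07 Å shorter than the calculated value and counts as a hit. At the other side of the hydrogen, the same structure shows a C4-H2 distance of 1.41 Å. For this contact, the forecast of 1.48 Å for C4-H2 is 0.07 Å longer than the calculated value and counts as a hit. The carbon-carbon contact is found with a C2-C6 distance of 2.41 Å, to be set against a C2-C6 distance of 1.53 Å at the product end of the path.

Next question: how far has each bond come? A convention for later reference: charges are IAO charges and bond orders are Wiberg bond orders in the IAO basis, at B3LYP-D3(BJ)/def2-SVP. For the two bonds to hydrogen, C2-H2 stands at 49% of its change in bond order at the transition state, and C4-H2 stands at 50% of its change in bond order. For the carbon-carbon bond, C2-C6 stands at 36% of its change in bond order. Over the set, on average the three forming and breaking bonds stand at 45% of their change in bond order. Regarding where the saddle point sits, the blind forecast that the transition state would be central holds: the transition state is central.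

What does each partner pay to reach this geometry? The convention comes in here: energies are given in electronic energy at ωB97M-V/def2-TZVP//B3LYP-D3(BJ)/def2-SVP in the gas phase, unless something else is named, and a barrier is counted from the complex of the two partners. In the split of the barrier, the 33.7 kcal/mol of electronic energy to distort partner A, the 31.1 kcal/mol of electronic energy to distort partner B and the electronic interaction energy of -25.5 kcal/mol between them add up to the barrier of 39.3 kcal/mol in electronic energy above the separated molecules at B3LYP-D3(BJ)/def2-SVP in the gas phase. Side by side, the electronic distortion energy of partner A at B3LYP-D3(BJ)/def2-SVP in the gas phase, 33.7 kcal/mol, is larger than that of partner B, 31.1 kcal/mol. By this measure and at this level, the guess that the difficulty would lie on the alkane side does not hold.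

The overall balance of the step is a reaction energy in electronic energy between the minima at the two ends of the path at ωB97M-V/def2-TZVP//B3LYP-D3(BJ)/def2-SVP in the gas phase that comes to -46.4 kcal/mol.

Last item, the height of the climb. The calculation gives a 43.8 kcal/mol barrier in electronic energy above the complex of the two partners at ωB97M-V/def2-TZVP//B3LYP-D3(BJ)/def2-SVP in the gas phase. The blind forecast of 31.0 kcal/mol for the barrier in electronic energy above the complex of the two partners at ωB97M-V/def2-TZVP//B3LYP-D3(BJ)/def2-SVP in the gas phase lies 12.8 kcal/mol under the calculated value.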